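Bonds to make and break in `C[S@@:4](=[N:3]C(=O)c1ccoc1)[C:2](C)(C)[CH3:1]>>C[S:4][NH:3]C(=O)c1ccoc1.C[C:2](C)=[CH2:1]`: H1 leaves C1 for N3, with H1-C1 breaking and H1-N3 forming, and C2-S4 breaks as well. Now the atoms around those bonds. The reactant is a sulfilimine, and S4 is the centre to keep an eye on: it carries a methyl group, a tert-butyl group attached through the quaternary carbon C2, and a double bond to N3. It is drawn with a defined configuration. C1 is one of the three methyl carbons on C2, and H1 is one of the three hydrogens on C1. N3 bears an acyl group: a carbonyl carbon joined to a furan ring, a five-membered ring with one oxygen. The attachment point is the ring carbon next but one to that oxygen. Two molecules come out. One is isobutene, where C1-C2 rises to a double bond, leaving C1 as a methylene end. The other is a sulfenamide: note for later that N3 now bears the former H1, and S4 is down to its methyl group and a single bond to N3.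

We have computed 40 reactions of this reaction's class ourselves and counted them into a card (a summary in numbers, counted over reactions of one class); as drawn, each of them is a syn elimination of a sulfilimine over five centres, the nitrogen taking the beta hydrogen, giving an alkene and a sulfenamide; they all start from an N-acylsulfilimine with an ethyl group or a tert-butyl group on sulfur, or an N-sulfonylsulfilimine with an ethyl group or a tert-butyl group on sulfur. Measured from the minimum at the reactant end of the path, every barrier here is an electronic energy at ωB97M-V/def2-TZVP//B3LYP-D3(BJ)/def2-SVP in the gas phase. The card's median barrier is 33.9 kcal/mol, and eight of ten of its barriers lie between 30.0 kcal/mol and 35.7 kcal/mol. As an estimate for a member left out, the median of the others has a mean absolute error of 1.7 kcal/mol; for 70% of the members it lies within two kcal/mol. The other members' median gives this reaction 34.0 kcal/mol. This reaction's own calculation finds a barrier of 33.0 kcal/mol. Held against the range that eight in ten of the card's barriers fill, this barrier lies inside it. The estimate came out 1.0 kcal/mol too high, a miss smaller than the card's mean error of 1.7 kcal/mol. At the saddle point, for H1-N3 eight of ten of the card's reactions have 1.40 Å to 1.47 Å, the card estimates 1.43 Å, and the calculation gives 1.45 Å; for H1-C1 eight of ten of the card's reactions have 1.25 Å to 1.30 Å, the card estimates 1.28 Å, and the calculation gives 1.26 Å; for C2-S4 eight of ten of the card's reactions have 2.39 Å to 2.55 Å, the card estimates 2.41 Å, and the calculation gives 2.51 Å.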